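I start from the drawing: `COC(=O)C(C)(C)[S:9]C.FC(F)(F)[C:5](=[O:4])[O:3][OH:7]>>COC(=O)C(C)(C)[S@@:9](C)=[O:7].FC(F)(F)[C:5]([OH:4])=[O:3]`. S9 carries a methyl group and a quaternary carbon. That carbon bears two methyl groups and the ester group. O7 carries H7 and is bound to O3. O3 sits on C5, and C5 also bears O4 and the trifluoromethyl group. I write down the changes now. S9-O7 forms. H7-O4 forms. O7-H7 breaks. O7-O3 breaks. C5-O4 drops to a single bond, and O3-C5 rises to a double bond.

As drawn, from left to right, this step is an oxidation of a sulfide or thiophene at sulfur by a peracid. The barrier is computed for the neutral sulfide and the neutral peracid in the gas phase, so it gives no rate, and this step alone does not show how a sulfide compares with its sulfoxide.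

How high is the climb? I begin with what a forecaster made of the structures alone. The forecaster reasoned that density would flow from S9 into the weak O7-O3 bond. The forecaster reasoned that the trifluoromethyl group would pull density away from the peroxide and make O7 a better electrophile. The forecaster judged the methyl group and the quaternary carbon to make S9 moderately nucleophilic. The ester group was expected to withdraw a little density and to raise the barrier slightly.

Then the far end of the path. The forecaster reasoned that the step would trade a weak oxygen-oxygen single bond for a strong sulfur-oxygen bond. It expected the electron-poor acid product to be stable. The step should then be exothermic.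

Now I need real energies. First the convention: unless something else is named, an energy here is an electronic energy at ωB97M-V/def2-TZVP on geometries from B3LYP-D3(BJ)/def2-SVP in the gas phase and a barrier is counted from the separated molecules.

I begin with the bare electronic energy. The calculation gives a barrier that comes to 5.9 kcal/mol above the separated molecules, in electronic energy at ωB97M-V/def2-TZVP//B3LYP-D3(BJ)/def2-SVP in the gas phase. The blind forecast of 15.0 kcal/mol for the barrier in electronic energy above the separated molecules at ωB97M-V/def2-TZVP//B3LYP-D3(BJ)/def2-SVP in the gas phase came out 9.1 kcal/mol too high.

I move on one kind of energy at a time. Zero-point energy comes in next, and I get a barrier that comes to 5.9 kcal/mol above the separated molecules, in electronic energy with zero-point energy at ωB97M-V/def2-TZVP//B3LYP-D3(BJ)/def2-SVP in the gas phase. Going from electronic energy to electronic energy with zero-point energy at B3LYP-D3(BJ)/def2-SVP in the gas phase moves the barrier, counted from the separated molecules, by 0.0 kcal/mol: the two values count as about the same. Enthalpy is my next stop, with a barrier that comes to 6.0 kcal/mol above the separated molecules, in enthalpy at ωB97M-V/def2-TZVP//B3LYP-D3(BJ)/def2-SVP in the gas phase. Going from electronic energy to enthalpy at B3LYP-D3(BJ)/def2-SVP in the gas phase moves the barrier, counted from the separated molecules, by 0.1 kcal/mol: the two values count as about the same.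

Free energy is the next kind. Here I have a barrier that comes to 18.2 kcal/mol above the separated molecules, in free energy (harmonic, 1 atm) at ωB97M-V/def2-TZVP//B3LYP-D3(BJ)/def2-SVP in the gas phase. Going from electronic energy to free energy (harmonic, 1 atm) at B3LYP-D3(BJ)/def2-SVP in the gas phase raises the barrier, counted from the separated molecules, by 12.3 kcal/mol. I take up the treatment of low modes now, which brings a barrier that comes to 19.7 kcal/mol above the separated molecules, in free energy (low modes after Grimme, 1 atm) at ωB97M-V/def2-TZVP//B3LYP-D3(BJ)/def2-SVP in the gas phase. Going from electronic energy to free energy (low modes after Grimme, 1 atm) at B3LYP-D3(BJ)/def2-SVP in the gas phase raises the barrier, counted from the separated molecules, by 13.8 kcal/mol.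

One choice remains. A standard state is the reference concentration at which a dissolved molecule's free energy is counted, in place of the reference pressure of a gas. I switch that choice and note a barrier that comes to 16.3 kcal/mol above the separated molecules, in free energy (harmonic, 1 M) at ωB97M-V/def2-TZVP//B3LYP-D3(BJ)/def2-SVP in the gas phase. The same switch with the other treatment of low modes brings a barrier that comes to 17.8 kcal/mol above the separated molecules, in free energy (low modes after Grimme, 1 M) at ωB97M-V/def2-TZVP//B3LYP-D3(BJ)/def2-SVP in the gas phase.

That settles the climb. I turn to where the step leads.

The path has a -53.1 kcal/mol reaction energy between the minima at the two ends of the path, in electronic energy at ωB97M-V/def2-TZVP//B3LYP-D3(BJ)/def2-SVP in the gas phase. The geometry method gives a -43.6 kcal/mol reaction energy between the minima at the two ends of the path, in electronic energy at B3LYP-D3(BJ)/def2-SVP in the gas phase. The relaxed molecules show a -46.9 kcal/mol reaction energy between the separate, relaxed molecules of the two sides, in electronic energy at ωB97M-V/def2-TZVP//B3LYP-D3(BJ)/def2-SVP in the gas phase. The blind forecast of -55.0 kcal/mol for the reaction energy in electronic energy between the separate, relaxed molecules of the two sides at ωB97M-V/def2-TZVP//B3LYP-D3(BJ)/def2-SVP in the gas phase came out 8.1 kcal/mol too low.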